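Which bonds have to be made and broken in `C/[N:5]=[N+:2](\C)[N-:1]C(=O)CC#N.FC(F)[C:9]#[CH:3]>>C[N:5]1[N:2](C)[N:1](C(=O)CC#N)[C:9](C(F)F)=[CH:3]1`, and how high is its barrier?

Two bonds have to be made, N5-C3 and N1-C9, and none has to be broken outright. The step drawn here, read from left to right, is a 1,3-dipolar cycloaddition of an azimine to an alkyne.

Let us take the two partners in turn. The azimine is an open chain of three nitrogen atoms: N5, N2 and N1. N5 carries a methyl group and is joined to N2 by a double bond. N2 carries the second methyl group and a formal positive charge. N1 carries a formal negative charge and a cyanoacetyl group: the carbonyl carbon is bonded to N1, and a methylene group links that carbon to the cyano group. The alkyne is terminal, with a triple bond between C3 and C9. C3 carries a hydrogen atom, and C9 carries a difluoromethyl group.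

Now look at how the ends pair up. The methyl-bearing end of the chain, N5, bonds to the hydrogen-bearing alkyne carbon, C3. The acylated end, N1, bonds to C9. N5-N2 drops to a single bond, and C3-C9 is drawn as a double bond in the product. N2-N1 is drawn as a single bond on both sides. What is new in the product is a neutral ring of five atoms, closed by N5-C3 and N1-C9, with three nitrogen atoms in a row. The methyl groups remain on N5 and N2, the cyanoacetyl group on N1, the difluoromethyl group on C9, and the hydrogen atom on C3.

Counted from the separated molecules: electronic energies, gas phase, geometries from B3LYP-D3(BJ)/def2-SVP throughout. From B3LYP-D3(BJ)/def2-SVP to ωB97M-V/def2-TZVP this step's barrier goes from 2.0 kcal/mol to 7.8 kcal/mol: by +5.8 kcal/mol. The 255 steps of its class computed alike show +6.0 kcal/mol in the median for that change, eight of ten between +3.8 kcal/mol and +7.3 kcal/mol: this step lies inside that span. Add the class's median to a barrier at B3LYP-D3(BJ)/def2-SVP: in eight of ten or more of these steps the sum lay within 2.2 kcal/mol of the barrier at ωB97M-V/def2-TZVP; on a next step of the class allow for as much. Held against this step: the sum, 8.0 kcal/mol, lies 0.2 kcal/mol from the barrier at ωB97M-V/def2-TZVP, 7.8 kcal/mol: inside the allowance.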